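`FC(F)(F)c1ccc([C@@H:8]2[CH:4]=[CH:7][S:6]2)cc1`

C8 carries a phenyl ring with a trifluoromethyl group para to the point of attachment, along with one hydrogen; its other two bonds go to S6 and to the alkene carbon C4. The reaction as drawn is `FC(F)(F)c1ccc([C@@H:8]2[CH:4]=[CH:7][S:6]2)cc1>>FC(F)(F)c1ccc(/[CH:8]=[CH:4]/[CH:7]=[S:6])cc1`. As drawn, from left to right, this step is a four-electron ring opening of a 2H-thiete. The reactant is a four-membered sulfur heterocycle with one carbon-carbon double bond in the ring. Its ring atoms run S6, C7, C4, C8, with the double bond between C7 and C4; C7 and C4 each bear one hydrogen, and C8 is a stereocentre. The product is an open-chain thioaldehyde in which a chain of S6, C7, C4 and C8 ends in the aryl ring at C8. S6-C8 breaks, and no pair of atoms gains a new connection. C7-C4 drops to a single bond. S6-C7 rises to a double bond, which makes up the thiocarbonyl group of the product, with its one hydrogen on C7. C4-C8 rises to a double bond, drawn trans, and C8 is no longer a stereocentre: it is an alkene carbon bearing the aryl ring and one hydrogen.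

The energies are electronic, in the gas phase; the two levels differ in how the energy is computed, not in the structures: the geometries are those of B3LYP-D3(BJ)/def2-SVP; by reaction energy is meant the difference between the reactant and the product, each at its lowest located minimum. At M06-2X/def2-TZVP this step's reaction energy is -8.2 kcal/mol; at ωB97M-V/def2-TZVP it is -6.2 kcal/mol: the reaction energy shifts by +2.0 kcal/mol. For this class (106 counted steps), the same change of level shifts the reaction energy by +1.4 kcal/mol in the median, by +0.6 kcal/mol to +2.1 kcal/mol in eight of ten; this step is among those counted and lies inside that span. Given a further step of the class, add 1.4 kcal/mol to its reaction energy at M06-2X/def2-TZVP to estimate the one at ωB97M-V/def2-TZVP, usually to within 0.8 kcal/mol, that span's farthest reach from its median; the margin is on the shift between the two levels alone, not on how accurate either level is; in this class the margin exceeds half of the median shift (0.8 kcal/mol against 1.4 kcal/mol): eight of ten counted steps shift the same way, by anything from +0.6 kcal/mol to +2.1 kcal/mol, so the rule gives the direction rather than the size. For this step the rule yields -8.2 kcal/mol plus 1.4 kcal/mol, that is -6.8 kcal/mol, where ωB97M-V/def2-TZVP gives -6.2 kcal/mol, a gap of 0.6 kcal/mol, inside the margin; the rule aside, 2.0 kcal/mol separates the value at M06-2X/def2-TZVP from the value at ωB97M-V/def2-TZVP.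

How often such an estimate holds was counted on some computed cases of the class; for further cases it may hold less often.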